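`[CH2:8]=[CH:6][CH:5]=[CH2:4].CC(=O)OC[CH:2]=[O:7]`

C2, the carbonyl carbon of the aldehyde `CC(=O)OCC=O`, carries an acetoxymethyl group in both reactions, and C8, a terminal carbon of the diene, carries either a hydrogen or a methoxy group. The hydrogen member starts from `C=CC=C` and runs as `[CH2:8]=[CH:6][CH:5]=[CH2:4].CC(=O)OC[CH:2]=[O:7]>>CC(=O)OC[C@@H:2]1[CH2:8][CH:6]=[CH:5][CH2:4][O:7]1`. The methoxy member starts from `C=C/C=C/OC` and runs as `CO/[CH:8]=[CH:6]/[CH:5]=[CH2:4].CC(=O)OC[CH:2]=[O:7]>>CO[C@H:8]1[CH:6]=[CH:5][CH2:4][O:7][C@H:2]1COC(C)=O`. In each, two bonds form, C8-C2 and C4-O7, and the product is a six-membered ring that contains O7. C6-C5 rises to a double bond, while C8-C6, C5-C4 and C2-O7 each drop to a single bond. The one change therefore sits directly on an atom that gains a bond.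

The forecaster reasoned that the carbonyl carbon C2 would draw electron density from the diene, and it expected the barrier to depend mainly on how readily that density would flow. It reasoned, mistakenly, that an oxygen lone pair on C8 would raise the electron density at the carbon that bonds to C2; that carbon is C8 itself, and the lone pair instead enriches C6 and the far end, C4. On the forecaster's premise, the supposed gain at C8 should make the diene a much better nucleophile. The forecaster expected the methoxy member to have the lower barrier, and it guessed a size for the gap.

The setting, unless another is named: electronic energy, ωB97M-V/def2-TZVP//B3LYP-D3(BJ)/def2-SVP, the gas phase, with a barrier measured from the separated molecules. The blind forecast that the methoxy member would have the lower barrier does not hold: the barrier in electronic energy above the separated molecules at ωB97M-V/def2-TZVP//B3LYP-D3(BJ)/def2-SVP in the gas phase for the hydrogen member, 23.5 kcal/mol, is lower than that for the methoxy member, 25.8 kcal/mol. On the size of the gap, the blind forecast of 5.0 kcal/mol for the gap by which the methoxy member would lie below the other, both barriers taken in electronic energy above the separated molecules at ωB97M-V/def2-TZVP//B3LYP-D3(BJ)/def2-SVP in the gas phase, came out 7.3 kcal/mol too large. Between the two members, the barrier in electronic energy above the separated molecules at ωB97M-V/def2-TZVP//B3LYP-D3(BJ)/def2-SVP in the gas phase of the methoxy member lies 2.3 kcal/mol above that of the hydrogen member.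

The transition states come next. Bond orders are Wiberg bond orders in the IAO basis, at B3LYP-D3(BJ)/def2-SVP. The methoxy group stands on C8. The bond to ask about next is C8-C2. The two members are about the same in the mean share of their change in bond order that the two forming bonds have made and the share of its change in bond order that C8-C2 has made, all at the transition state.

At the other end of the diene, C4 closes onto the carbonyl oxygen. For this bond, the calculation finds that the share of its change in bond order that C4-O7 has made at the transition state of the methoxy member, 42%, is larger than that at the transition state of the hydrogen member, 35%. As a measure of how evenly the two forming bonds change, the synchronicity at the transition state of the hydrogen member, 0.85, is smaller than that at the transition state of the methoxy member, 0.95. Along the path, the transition state is central in both members.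

Each step ends in its six-membered ring, and the reaction energy in electronic energy between the separate, relaxed molecules of the two sides at ωB97M-V/def2-TZVP//B3LYP-D3(BJ)/def2-SVP in the gas phase for the hydrogen member, -27.8 kcal/mol, is lower than that for the methoxy member, -22.8 kcal/mol. For comparison, the barrier in electronic energy above the separated molecules at B3LYP-D3(BJ)/def2-SVP in the gas phase for the hydrogen member, 17.4 kcal/mol, is lower than that for the methoxy member, 19.2 kcal/mol.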